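`O=[N+]([O-])c1cccc([CH2:9][C:6][Cl:1])c1`

The bond to be made is H9-C6 and the bond to be broken is H9-C9, in the reaction `O=[N+]([O-])c1cccc([CH2:9][C:6][Cl:1])c1>>O=[N+]([O-])c1cccc(/[CH:9]=[CH:6]\[Cl:1])c1`.

The step drawn here, read from left to right, is a 1,2-shift of hydrogen in a singlet carbene.

What is the molecule on the left? It is a carbene. C6 has two bonded neighbours as drawn, C9 and Cl1, and carries no hydrogen. C9 is a methylene carbon that holds H9, a second hydrogen and a carbon of a benzene ring. That ring bears a nitro group, meta to the side chain.

What is the molecule on the right? It is an alkene, with its double bond between C9 and C6. C6 now carries the former H9 and Cl1, and C9 carries one hydrogen and the ring. As drawn, Cl1 and the ring stand on the same side of the double bond.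

Between which atoms does the change take place? H9 passes from C9 to C6, the carbon next to it in the side chain. C9-C6 rises to a double bond. Each of these two carbons has four bonds on the right, whereas C6 has two on the left.

Reaction energies are differences between the reactant and the product, each at its lowest located minimum; the energies are electronic, in the gas phase; the two levels differ in how the energy is computed, not in the structures: the geometries are those of B3LYP-D3(BJ)/def2-SVP.

At B3LYP-D3(BJ)/def2-SVP this step's reaction energy is -64.5 kcal/mol; at B3LYP-D3(BJ)/def2-TZVP it is -62.2 kcal/mol; that is a shift of +2.3 kcal/mol.

Among the 117 steps counted for this class, the median shift is +1.5 kcal/mol, with eight of ten between +0.7 kcal/mol and +2.2 kcal/mol; among those counted, this step lies over that span.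

For a further step of this class, add 1.5 kcal/mol to the value at B3LYP-D3(BJ)/def2-SVP, and the result estimates that step's reaction energy at B3LYP-D3(BJ)/def2-TZVP, give or take 0.8 kcal/mol, as far as that span reaches from the median; that margin is on the change of level alone.

On this step: -64.5 kcal/mol plus 1.5 kcal/mol gives -63.0 kcal/mol; the calculation at B3LYP-D3(BJ)/def2-TZVP has -62.2 kcal/mol; the two values lie 0.8 kcal/mol apart, inside the margin; a step beyond the span's end nearer the median can still lie inside the margin, which is the span's longer side.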